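The azide `CC[N:5]=[N+:2]=[N-:8]` carries an ethyl group on N5, at one end of its chain of three nitrogens. N2 stands in the middle with the formal positive charge, and N8 at the other end bears no substituent and holds the formal negative charge. The alkene `CS(=O)(=O)/[CH:7]=[CH:4]/C` has two different ends: C7 bears the methylsulfonyl group and C4 bears a methyl group. Both ends of the azide must bond to the two alkene carbons, and two orientations are possible. In one, drawn as `CC[N:5]=[N+:2]=[N-:8].CS(=O)(=O)/[CH:7]=[CH:4]/C>>CC[N:5]1[N:2]=[N:8][C@H:4](C)[C@H:7]1S(C)(=O)=O`, N5-C7 forms and N8-C4 forms. The methylsulfonyl-bearing carbon then stands at the substituted nitrogen, and this is the substituted-nitrogen path. In the other, drawn as `CC[N:5]=[N+:2]=[N-:8].CS(=O)(=O)/[CH:7]=[CH:4]/C>>CC[N:5]1[N:2]=[N:8][C@H:7](S(C)(=O)=O)[C@H:4]1C`, N5-C4 forms and N8-C7 forms. Here the methylsulfonyl-bearing carbon stands at the terminal nitrogen, and this is the terminal-nitrogen path. Each product has a ring of five atoms, made of the three nitrogens and the two carbons. In both products C7-C4 drops to a single bond, and N5-N2 drops to a single bond as well. The same atoms close the ring on both paths; what differs is which carbon bonds to which nitrogen.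

The forecaster reasoned that the filled orbital of the azide would dominate the interaction and, mistakenly, that it would be concentrated on N8, when it is in fact largest on the substituted nitrogen, N5. It reasoned that the empty orbital of the alkene would be largest on C4. From its mistaken picture of the azide, the forecaster reasoned that the best match should pair N8 with C4 and leave N5 to close onto C7. The forecaster argued that an electrostatic picture should point the same way, mistaking N8 for the nucleophilic end of the azide, which is N5, and taking C4 as the electrophilic end of the alkene. On that basis, the forecaster thought that the opposite pairing would bring N8 to the wrong end of the polarized alkene and should raise the barrier. The forecaster expected that the substituted-nitrogen path would have the lower barrier. The forecaster expected that a gap of a stated size would separate the two barriers.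

Energies are given in electronic energy at ωB97M-V/def2-TZVP//B3LYP-D3(BJ)/def2-SVP in the gas phase and a barrier is counted from the separated molecules, unless something else is named. On the order of the two barriers, the blind forecast that the methylsulfonyl-bearing carbon at substituted nitrogen path would have the lower barrier does not hold: the barrier in electronic energy above the separated molecules at ωB97M-V/def2-TZVP//B3LYP-D3(BJ)/def2-SVP in the gas phase on the methylsulfonyl-bearing carbon at terminal nitrogen path, 15.3 kcal/mol, is lower than that on the methylsulfonyl-bearing carbon at substituted nitrogen path, 16.8 kcal/mol. The blind forecast of 2.0 kcal/mol for the gap by which the methylsulfonyl-bearing carbon at substituted nitrogen path would lie below the other, both barriers taken in electronic energy above the separated molecules at ωB97M-V/def2-TZVP//B3LYP-D3(BJ)/def2-SVP in the gas phase, came out 3.5 kcal/mol too large.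

The reacting atoms form a ring of five atoms at the transition state of each path. What do the two forming bonds measure there? N5-C7 at the transition state of the methylsulfonyl-bearing carbon at substituted nitrogen path, 2.10 Å, is longer than N8-C4, 2.03 Å. The other orientation exchanges the pairs, and N8-C7 at the transition state of the methylsulfonyl-bearing carbon at terminal nitrogen path, 2.23 Å, is longer than N5-C4, 2.08 Å.

With both saddle points in hand, the barrier in electronic energy above the separated molecules at ωB97M-V/def2-TZVP//B3LYP-D3(BJ)/def2-SVP in the gas phase of the methylsulfonyl-bearing carbon at terminal nitrogen path lies 1.5 kcal/mol below that of the methylsulfonyl-bearing carbon at substituted nitrogen path. The methylsulfonyl-bearing carbon at terminal nitrogen path is favoured over the methylsulfonyl-bearing carbon at substituted nitrogen path, of the paths computed.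

How far along the way do the two saddle points stand? For this question, the bond orders are of Wiberg's kind, in the IAO basis, at B3LYP-D3(BJ)/def2-SVP. The transition state is early in both paths, and the two paths are about the same in the mean share of their change in bond order that the two forming bonds have made and the synchronicity, all at the transition state. Next come the products, and the reaction energy in electronic energy between the separate, relaxed molecules of the two sides at ωB97M-V/def2-TZVP//B3LYP-D3(BJ)/def2-SVP in the gas phase on the methylsulfonyl-bearing carbon at substituted nitrogen path, -32.5 kcal/mol, and that on the methylsulfonyl-bearing carbon at terminal nitrogen path, -32.8 kcal/mol, are about the same.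

The order of the two barriers given above is that of ωB97M-V/def2-TZVP, and some of the levels tried name the other path. At the level of the geometries, the barrier in electronic energy above the separated molecules at B3LYP-D3(BJ)/def2-SVP in the gas phase on the methylsulfonyl-bearing carbon at substituted nitrogen path, 7.5 kcal/mol, and that on the methylsulfonyl-bearing carbon at terminal nitrogen path, 7.8 kcal/mol, are about the same.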